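For the reaction `N#Cc1ccc(-c2ccc(-[c:6]3[n:8][s:4][c:3](=O)[o:5]3)cc2)cc1>>N#Cc1ccc(-c2ccc([C:6]#[N+:8][S-:4])cc2)cc1.O=[C:3]=[O:5]`, which bonds have to be made and broken, and how high is the barrier?

The bonds to be broken are C6-O5 and S4-C3, and no new bond forms between atoms that start apart. Both lie in the five-membered ring of `N#Cc1ccc(-c2ccc(-[c:6]3[n:8][s:4][c:3](=O)[o:5]3)cc2)cc1`. That ring runs C6, N8, S4, C3, O5 and back to C6. C6 carries the biaryl unit, whose outer benzene ring bears the cyano group. C3 carries the carbonyl oxygen, which stands outside the ring and has no label. C3 stands between S4 and O5, and O5 stands between C3 and C6. Each of the two ring carbons loses one ring neighbour: C6 parts from O5, and C3 parts from S4.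

Cutting these two bonds divides the ring into two fragments. One fragment holds C3, O5 and the carbonyl oxygen, and this is carbon dioxide, `O=[C:3]=[O:5]`. C3-O5 rises to a double bond, so C3 ends with two double bonds to oxygen. The other fragment holds C6, N8 and S4, still joined through the nitrogen-sulfur bond and still attached to the biaryl unit. C6-N8 rises to a triple bond. N8 then bears a formal positive charge and S4 a formal negative charge, as drawn in `N#Cc1ccc(-c2ccc(C#[N+][S-])cc2)cc1`. These two formal charges cancel, so this product is neutral overall. The reactant has three rings and this product has two, both of them benzene rings. The cyano group stands unchanged on both sides. One molecule therefore gives two.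

How high is the pass that leads from the ring to these two products?

Energies are electronic, at B3LYP-D3(BJ)/def2-SVP; the barrier is counted from the minimum at the reactant end of the path; each number in a solvent rests on single points at the gas-phase geometries and is set against the gas phase; 0.5 kcal/mol or less counts as about the same.

The calculation finds a barrier of 34.2 kcal/mol in the gas phase for this fragmentation.

In the ring, C6-O5 and S4-C3 flank C3-O5.

The conductor-like model lowers the barrier by 1.4 kcal/mol in acetonitrile and lowers it by 0.7 kcal/mol in toluene.

SMD lowers the barrier by 1.8 kcal/mol in acetonitrile and lowers it by 1.0 kcal/mol in toluene.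

Which of the two continuum models is used, the conductor-like one or SMD, moves the barrier by no more than 0.5 kcal/mol for either solvent.

The charges are IAO charges.

The labelled atoms are the five ring atoms C6, N8, S4, C3 and O5 of the reactant as drawn, and at them C6-O5 and S4-C3 break, C3-O5 rises to a double bond and C6-N8 rises to a triple bond.

The labelled atoms bear 0.20 e less charge, whatever its sign, at the transition state than at the reactant end of the path.

In every 100 steps computed alike whose labelled atoms bear over 0.10 e less charge, signs aside, at the transition state, acetonitrile in the conductor-like model lowers the barrier in 30, raises it in 35 and leaves it about the same in 35: this step belongs to the 30 with the lower barrier; in SMD acetonitrile lowers this step's barrier. With the geometries unchanged, a better level, ωB97M-V/def2-TZVP, gives this step a gas-phase barrier of 42.1 kcal/mol.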